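`CC(=O)OC[CH2:7][C:5](=O)[N:2]=[N+:8]=[N-:3]`

Which bonds have to be made and broken to turn this azide into its products, and what does each reacting atom carry on either side?

Take the three bonds that appear or vanish, C7-N2, C7-C5 and N2-N8, and read them off the reaction as drawn: `CC(=O)OC[CH2:7][C:5](=O)[N:2]=[N+:8]=[N-:3]>>CC(=O)OC[CH2:7][N:2]=[C:5]=O.[N:8]#[N:3]`.

The step drawn here, read from left to right, is a Curtius rearrangement.

Start on the left, with the acyl azide. C5 is the carbonyl carbon: it bears a double bond to its oxygen, a single bond to the methylene carbon C7 and a single bond to N2. C7 carries two hydrogens, and its remaining neighbour is a second methylene carbon, which is joined to the oxygen of an acetate ester group. The azide is the chain of N2, N8 and N3. N2 is double-bonded to N8, N8 bears a formal positive charge and is double-bonded to N3, and N3 bears a formal negative charge.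

Now go through the changes. C7-C5 breaks, and C7-N2 forms, so the methylene carbon passes from C5 to the neighbouring nitrogen. N2-N8 breaks, so N8 and N3 leave as a separate molecule. C5-N2 rises to a double bond, and N8-N3 rises to a triple bond.

The larger product is an isocyanate: C7 now bears N2, and C5 now bears two double bonds, one to N2 and one to its oxygen. The smaller product is dinitrogen, made of N8 and N3, and both formal charges are gone. The acetate ester group at the other end of the chain is the same on both sides.

Geometries from B3LYP-D3(BJ)/def2-SVP; on them electronic energies in the gas phase, barriers from the reactant at its lowest located minimum. This step's barrier is 36.1 kcal/mol at B3LYP-D3(BJ)/def2-SVP and 28.1 kcal/mol at ωB97M-V/def2-TZVP: it moves by -8.0 kcal/mol. Eight of ten of the 203 steps of its class computed alike show a move between -9.1 kcal/mol and -7.2 kcal/mol, with a median of -8.0 kcal/mol: this step lies inside that span. In eight of ten or more of these steps the class's median, added to the barrier at B3LYP-D3(BJ)/def2-SVP, gave the barrier at ωB97M-V/def2-TZVP to within 1.1 kcal/mol: on a next step of the class computed alike allow for that much. On this step itself 36.1 kcal/mol with the median added gives 28.1 kcal/mol, 0.0 kcal/mol from the 28.1 kcal/mol at ωB97M-V/def2-TZVP: within that allowance.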